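`O=[C:5]=[CH:8]Br.CC(C)(C)[CH:9]=[O:2]>>CC(C)(C)[C@@H:9]1[C@H:8](Br)[C:5](=O)[O:2]1`

`O=[C:5]=[CH:8]Br.C[CH:9]=[O:2]>>C[C@H:9]1[C@@H:8](Br)[C:5](=O)[O:2]1`

Taken from left to right as drawn, the one reaction is a [2+2] cycloaddition of a ketene with a carbonyl compound to a beta-lactone and so is the other.

Both reactions share one left-hand partner, the ketene `O=[C:5]=[CH:8]Br`, in which C5 is doubly bonded to C8 and to its own oxygen, while C8 carries a bromine and a hydrogen. The other left-hand partner is an aldehyde, with C9 doubly bonded to O2: `CC(C)(C)[CH:9]=[O:2]` in the tert-butyl member and `C[CH:9]=[O:2]` in the methyl member. One molecule stands on each right-hand side, a four-membered ring of C5, C8, C9 and O2: `CC(C)(C)[C@H:9]1[O:2][C:5](=O)[C@H:8]1Br` in the tert-butyl member and `C[C@@H:9]1[O:2][C:5](=O)[C@@H:8]1Br` in the methyl member. In both reactions the right-hand side has two bonds that the left-hand side lacks: C8-C9 forms and C5-O2 forms, and these two close the ring. C8-C5 drops to a single bond, and C9-O2 drops to a single bond. The one group that is changed is the substituent on C9, tert-butyl in one member and methyl in the other. On each side this group sits directly on C9, an atom whose bonds change. On the left-hand side C9 is the carbonyl carbon; on the right-hand side it is a ring atom bonded to C8 and O2, and the group is next to both.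

Gas phase and electronic energy are common to the four reaction energies; for both members the reaction energy is taken between the separate, relaxed molecules of the two sides, right-hand side less left-hand side; lower means more negative or less positive, and a lower member is named only where the two differ by more than 1.0 kcal/mol; the same structures, those optimised at B3LYP-D3(BJ)/def2-SVP, are used at both levels. The tert-butyl member has a reaction energy of -32.7 kcal/mol at M06-2X/def2-TZVP, the methyl member one of -35.5 kcal/mol; the methyl member's reaction energy is the lower of the two, by 2.8 kcal/mol. At ωB97M-V/def2-TZVP the tert-butyl member shows a reaction energy of -34.3 kcal/mol, the methyl member one of -36.5 kcal/mol; the two differ by 2.2 kcal/mol, with the methyl member the lower. The difference, the methyl member's reaction energy less the tert-butyl member's, is itself a reaction energy: that of a formal exchange, the methyl member's reaction run forwards and the tert-butyl member's run backwards. As the level changes, the tert-butyl member's reaction energy shifts by -1.6 kcal/mol, the methyl member's by -1.0 kcal/mol; with its sign, the difference is -2.8 kcal/mol before and -2.2 kcal/mol after the change, 0.6 kcal/mol apart. The count for this class covers 461 pairs built from 357 reactions: a reaction energy shifts by 1.6 kcal/mol in the median, a difference by 0.3 kcal/mol (sizes only); eight in ten differences change by 0.5 kcal/mol at most; a lower member can be named at M06-2X/def2-TZVP in 388 pairs: at ωB97M-V/def2-TZVP the same member is lower in 384, the other in none, and the call is too close in 4; this pair was itself counted. On a further pair from this class, take the difference as it stands at M06-2X/def2-TZVP and use that value at ωB97M-V/def2-TZVP: eight pairs out of ten stay within 0.5 kcal/mol; the lower member stays the lower in 384 of 388 pairs that can be ranked; the 0.3 kcal/mol of a difference compares with 1.6 kcal/mol for a reaction energy on its own: at least double; whether either level is right in itself, these counts do not say. Carried over unchanged, this pair's difference would be off by 0.6 kcal/mol, outside the 0.5 kcal/mol allowed; the ranking is the same both times: the methyl member lies lower at M06-2X/def2-TZVP and at ωB97M-V/def2-TZVP.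

How often such an estimate holds was counted on some computed cases of the class; for further cases it may hold less often.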